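`CC(C)(C)/[CH:3]=[CH:5]/[CH2:2][N:8]=[N+:6]=[N-:1]>>CC(C)(C)[C@@H:3]([CH:5]=[CH2:2])[N:1]=[N+:6]=[N-:8]`

`COC(=O)c1ccc(/[CH:3]=[CH:5]/[CH2:2][N:8]=[N+:6]=[N-:1])cc1>>COC(=O)c1ccc([C@@H:3]([CH:5]=[CH2:2])[N:1]=[N+:6]=[N-:8])cc1`

The pair shown is made of two reactions of a single class: from left to right as drawn, a [3,3]-sigmatropic shift of an allylic azide (Winstein rearrangement) each time.

Same in both the tert-butyl member and the 4-(methoxycarbonyl)phenyl member: a three-carbon chain C3, C5, C2 and an azide chain N8, N6, N1, labelled alike in the two reactions. The left-hand side of each is a primary allylic azide, with its azide on C2 through N8 and a trans double bond drawn between C3 and C5. The right-hand side of each is an isomer of that molecule: a secondary allylic azide with a terminal vinyl group.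

Bond changes, the same for both: N1-C3 forms and N8-C2 breaks; C2-C5 rises to a double bond and C5-C3 drops to a single bond. The free azide end is N1 on the left-hand side and N8 on the right-hand side. C3 has four different substituents on the right-hand side and is drawn there with a defined configuration.

The one changed group is the substituent on C3: tert-butyl in one member, 4-(methoxycarbonyl)phenyl in the other. On both sides it stands directly on an atom whose bonds change: on the alkene carbon C3 on the left-hand side, on the azide-bearing carbon C3 on the right-hand side. In the tert-butyl member, C3 is bonded to a quaternary carbon holding three methyl groups. In the 4-(methoxycarbonyl)phenyl member, C3 is bonded to a ring carbon, and the methoxycarbonyl group stands para to that position, attached to no atom whose bonds change.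

For both members the reaction energy is taken between the reactant and the product, each at its lowest located minimum, right-hand side less left-hand side; only the level changes; the reaction energies stay electronic and in the gas phase; lower means further towards the negative; at 1.0 kcal/mol or less apart, two reaction energies are too close to call; the four numbers rest on the structures optimised at B3LYP-D3(BJ)/def2-SVP.

At B3LYP-D3(BJ)/def2-SVP the reaction energy of the tert-butyl member is 0.1 kcal/mol and that of the 4-(methoxycarbonyl)phenyl member 4.5 kcal/mol: a difference of 4.4 kcal/mol, and the tert-butyl member lies lower.

For the reaction energy at B3LYP-D3(BJ)/def2-TZVP the calculation returns 0.7 kcal/mol for the tert-butyl member and 4.7 kcal/mol for the 4-(methoxycarbonyl)phenyl member; the tert-butyl member's reaction energy is the lower of the two, by 4.0 kcal/mol.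

Run the 4-(methoxycarbonyl)phenyl member's reaction forwards and the tert-butyl member's backwards, on paper: the energy of that exchange is the 4-(methoxycarbonyl)phenyl member's reaction energy less the tert-butyl member's.

Putting B3LYP-D3(BJ)/def2-TZVP in place of B3LYP-D3(BJ)/def2-SVP shifts the tert-butyl member's reaction energy by +0.6 kcal/mol and the 4-(methoxycarbonyl)phenyl member's by +0.2 kcal/mol; the difference reads +4.4 kcal/mol at B3LYP-D3(BJ)/def2-SVP and +4.0 kcal/mol at B3LYP-D3(BJ)/def2-TZVP and so changes by 0.4 kcal/mol.

Within the class (106 counted pairs from 82 reactions), by size, reaction energies shift by 0.3 kcal/mol in the median and differences change by 0.4 kcal/mol; eight in ten differences change by no more than 0.9 kcal/mol; a lower member is named at B3LYP-D3(BJ)/def2-SVP in 82 pairs; at B3LYP-D3(BJ)/def2-TZVP that member stays lower in 80, gives way in none, and the call is too close in 2; this pair is part of that count.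

Given a further pair from this class, no correction is applied: the difference at B3LYP-D3(BJ)/def2-SVP is taken over at B3LYP-D3(BJ)/def2-TZVP, and eight times out of ten that misses by 0.9 kcal/mol or less; the ranking is kept in 80 of 82 ranked pairs; for a single reaction energy the median shift, 0.3 kcal/mol, is not above the 0.4 kcal/mol by which a difference changes; whether either level is right in itself, these counts do not say.

Carried over unchanged, this pair's difference would be off by 0.4 kcal/mol, within the 0.9 kcal/mol allowed; the tert-butyl member stays the lower member, at B3LYP-D3(BJ)/def2-SVP and at B3LYP-D3(BJ)/def2-TZVP.

How often such an estimate holds was counted on some computed cases of the class; for further cases it may hold less often.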